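The question: what path leads from `[BH3-:8][NH3+:6]` and `COC[CH:7]=[O:9]` to `BN` and `COCCO`, where on it does the transition state lie, and do the bonds change together or one after the other?

Two bonds form, H6-O9 and H8-C7. Two bonds break, H6-N6 and B8-H8. C7-O9 drops to a single bond. As drawn, from left to right, this step is a transfer of two hydrogens from an amine borane to a carbonyl group.

The drawn structures show what each atom has to do. On the left, N6 and B8 are bonded to each other and each carries three hydrogens, N6 with a formal positive charge and B8 with a formal negative charge. On the right, each of them carries two hydrogens and neither has a formal charge. In the carbonyl compound, C7 is the carbonyl carbon and O9 the carbonyl oxygen. C7 carries one hydrogen, O9 carries none, and a methoxy group stands on the carbon next to C7. In the alcohol on the right, C7 carries two hydrogens and O9 carries one. H6 travels from N6 to O9, and H8 travels from B8 to C7. The four changing bonds to hydrogen therefore fall into two pairs: H6-N6 with H6-O9 on one hydrogen, B8-H8 with H8-C7 on the other.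

Bond orders are Wiberg bond orders in the IAO basis and charges are IAO charges. Several things are open. Where on the path does the transition state come, and how high does it stand? How many stages does the path have? Do H6-N6 and H6-O9 change together or one after the other? How do H6-O9 and H8-C7 relate to the bonds they replace? And how does B8-H8 stand against the other bonds at the transition state?

What follows is electronic energy at B3LYP-D3(BJ)/def2-SVP in the gas phase wherever nothing else is named, with each barrier counted from the complex of the two partners.

Along the path, the eye stays on H6 and H8 and on the four atoms around them: N6 and O9, B8 and C7. Take this point and read the four bonds, each with its length and bond order. 25% into the stretch of the path in which the bonds change, the electronic energy at B3LYP-D3(BJ)/def2-SVP in the gas phase stands at 7.3 kcal/mol above the complex of the two partners; H6-O9 is 1.59 Å long (bond order 0.13), H8-C7 is 1.74 Å long (0.16), H6-N6 is 1.05 Å long (0.76), B8-H8 is 1.25 Å long (0.79).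

The next place to look at is the transition state. The transition state comes at 43% of the stretch of the path in which the bonds change, and judged by how far the bond changes have come, the transition state is early. How high does it stand? The calculation gives a 9.1 kcal/mol barrier in electronic energy above the complex of the two partners at B3LYP-D3(BJ)/def2-SVP in the gas phase. Beside it stands a 13.1 kcal/mol barrier in electronic energy above the complex of the two partners at ωB97M-V/def2-TZVP//B3LYP-D3(BJ)/def2-SVP in the gas phase.

Now the number of stages. The path has a single stage.

Then the two bonds on H6. Along the path H6-O9 and H6-N6 change together. H6-O9 and H6-N6 are about equally far along at the transition state.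

The two bonds on H8 come next. At the transition state, B8-H8 and H8-C7 are about equally far along.

The two bonds that break can now be set side by side. At the transition state, H6-N6 is less advanced than B8-H8. The bond that breaks on boron can also be set beside the new bond on oxygen. B8-H8 is further along than H6-O9 at the transition state.

Now the same four bonds once more, at a point beyond the transition state. 99% into the stretch of the path in which the bonds change, the electronic energy at B3LYP-D3(BJ)/def2-SVP in the gas phase stands at 13.2 kcal/mol below the complex of the two partners; H6-O9 is 0.97 Å long (bond order 0.80), H8-C7 is 1.11 Å long (0.89), H6-N6 is 1.88 Å long (0.08), B8-H8 is 2.00 Å long (0.06). At 99% of that stretch the path is not yet at its end: the energy there lies 4.2 kcal/mol above the minimum at the product end of the path. The calculation finds a reaction energy in electronic energy between the minima at the two ends of the path at B3LYP-D3(BJ)/def2-SVP in the gas phase that comes to -17.4 kcal/mol.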